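`C[N-:4][N+:3]#[C:5]c1ccc(C#N)cc1.CS(=O)(=O)[C:7]#[N:8]`

What does the ring on C5 do to the height of a single ring closure, across five members? I start from the drawing of one of them, the 4-cyanophenyl member: `C[N-:4][N+:3]#[C:5]c1ccc(C#N)cc1.CS(=O)(=O)[C:7]#[N:8]>>CS(=O)(=O)[c:7]1[n:4](C)[n:3][c:5](-c2ccc(C#N)cc2)[n:8]1`. I read the labels. In one partner, C5 is triple-bonded to N3, N3 is bonded to N4, and N4 carries a methyl group. The other partner brings a triple bond between C7 and N8, and C7 is bonded to sulfur. Two bonds form: C5-N8 and N4-C7. No bond breaks as drawn. The product `C[n:4]1[n:3][c:5](-c2ccc(C#N)cc2)[n:8][c:7]1S(C)(=O)=O` holds a five-membered ring. I walk round it: C7, N4, N3, C5, N8. All five members share this much.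

Now for what differs. It is the ring on C5 alone. That ring is bonded straight to C5, an atom of a new bond. I sort the members by the drawing. Two carry a cyano group: the 4-cyanophenyl member and the 3-cyanophenyl member, `C[N-:4][N+:3]#[C:5]c1cccc(C#N)c1`. Two carry fluorine: the 3,5-difluorophenyl member, `C[N-:4][N+:3]#[C:5]c1cc(F)cc(F)c1`, and the pentafluorophenyl member, `C[N-:4][N+:3]#[C:5]c1c(F)c(F)c(F)c(F)c1F`. One carries a methyl group: the 4-methylphenyl member, `C[N-:4][N+:3]#[C:5]c1ccc(C)cc1`. Only the pentafluorophenyl ring has fluorine on both carbons next to the one bonded to C5.

How high is each barrier, and which other quantity changes from member to member? I take the energies now. What follows is electronic energy at ωB97M-V/def2-TZVP on geometries from B3LYP-D3(BJ)/def2-SVP in the gas phase, with each barrier counted from the complex of the two partners, wherever nothing else is named. I set the pentafluorophenyl ring beside the 4-cyanophenyl ring, and the barrier in electronic energy above the complex of the two partners at ωB97M-V/def2-TZVP//B3LYP-D3(BJ)/def2-SVP in the gas phase for the pentafluorophenyl member, 5.4 kcal/mol, is higher than that for the 4-cyanophenyl member, 4.1 kcal/mol. Next I pair the 3-cyanophenyl and 3,5-difluorophenyl rings, and the barrier in electronic energy above the complex of the two partners at ωB97M-V/def2-TZVP//B3LYP-D3(BJ)/def2-SVP in the gas phase for the 3-cyanophenyl member, 3.7 kcal/mol, and that for the 3,5-difluorophenyl member, 3.8 kcal/mol, are about the same. That leaves the methyl-bearing ring, where the calculation assigns a 2.8 kcal/mol barrier in electronic energy above the complex of the two partners at ωB97M-V/def2-TZVP//B3LYP-D3(BJ)/def2-SVP in the gas phase for the 4-methylphenyl member. I note a range of 2.6 kcal/mol between the lowest and the highest value of the barrier in electronic energy above the complex of the two partners at ωB97M-V/def2-TZVP//B3LYP-D3(BJ)/def2-SVP in the gas phase in the series. Beside it stands a range of 1.5 kcal/mol between the lowest and the highest value of the barrier in electronic energy above the complex of the two partners at B3LYP-D3(BJ)/def2-SVP in the gas phase in the series.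

I turn to the transition state. The charges are IAO charges and the bond orders are of Wiberg's kind, in the IAO basis, at B3LYP-D3(BJ)/def2-SVP. What charge does C5 carry there? In rising order of the charge on C5 at the transition state: the pentafluorophenyl member, 0.06 e; the 3-cyanophenyl member, 0.10 e, and the 3,5-difluorophenyl member, 0.11 e, and the 4-cyanophenyl member, 0.11 e, and the 4-methylphenyl member, 0.11 e, about the same. How far have the bonds come? The transition state is early in all five members. Now the two distances, one member at a time. N4-C7 at the transition state of the pentafluorophenyl member, 2.14 Å, is shorter than C5-N8, 2.44 Å. C5-N8 at the transition state of the 4-methylphenyl member, 2.54 Å, is longer than N4-C7, 2.12 Å. The three remaining members show 2.47 Å for C5-N8 and 2.12 Å for N4-C7 at the transition state of the 4-cyanophenyl member, 2.47 Å for C5-N8 and 2.14 Å for N4-C7 at the transition state of the 3-cyanophenyl member and 2.48 Å for C5-N8 and 2.13 Å for N4-C7 at the transition state of the 3,5-difluorophenyl member.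

One quantity remains: what does each closure give at the end of the path? I start with a reaction energy of -89.8 kcal/mol in electronic energy between the minima at the two ends of the path at ωB97M-V/def2-TZVP//B3LYP-D3(BJ)/def2-SVP in the gas phase for the pentafluorophenyl member. Then comes a reaction energy of -92.7 kcal/mol in electronic energy between the minima at the two ends of the path at ωB97M-V/def2-TZVP//B3LYP-D3(BJ)/def2-SVP in the gas phase for the 4-methylphenyl member. Next I write down a reaction energy of -93.3 kcal/mol in electronic energy between the minima at the two ends of the path at ωB97M-V/def2-TZVP//B3LYP-D3(BJ)/def2-SVP in the gas phase for the 4-cyanophenyl member. After it I put a reaction energy of -94.0 kcal/mol in electronic energy between the minima at the two ends of the path at ωB97M-V/def2-TZVP//B3LYP-D3(BJ)/def2-SVP in the gas phase for the 3-cyanophenyl member. Beside them stands a reaction energy of -93.6 kcal/mol in electronic energy between the minima at the two ends of the path at ωB97M-V/def2-TZVP//B3LYP-D3(BJ)/def2-SVP in the gas phase for the 3,5-difluorophenyl member.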